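What could the forecaster see, and what was hidden? It had the two drawn structures, the reactant `[H]/N=C(\C)[N:2]([C-:4]=[NH2+])[C:7](=C)C` and the product `[H]/N=C(C)/[N:2]=[C:4](\N)[C:7](=C)C`. It was also told which bonds change. It had no energy, no length and no bond order from any calculation.

The drawings themselves say this much. N2 carries three carbon substituents, among them the formally anionic C4 and the isopropenyl carbon C7. C4 is drawn with a double bond to a formally cationic nitrogen. In the product the isopropenyl group stands on C4, and both formal charges are gone. C4-C7 forms. C7-N2 breaks. Both changing bonds share C7, and C4 is bonded to N2 on either side of the arrow.

How did the reasoning go from there? The forecaster pictured C7 bridging N2 and C4 at the transition state, roughly midway between them. It reasoned that the loss of the two formal charges should make the step release much energy. The forecaster thought an alkenyl group a reasonably good migrating group, since its pi system could interact with the incoming carbon. It reasoned that the cationic nitrogen next to C4 would tame the carbanion somewhat, so that the barrier should stay away from the trivial. The forecaster concluded that the barrier would be of middling height. For the geometry, it expected the forming bond to be long and the breaking bond to be stretched beyond its normal length. The forecaster judged that the bridge would make the transition state central.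

What has to be known first? The geometry at the saddle point, bond by bond. For the new bond, the optimised structure has a C4-C7 distance of 1.59 Å at the transition state, to be set beside a C4-C7 distance of 1.50 Å at the product end of the path. The blind forecast of 2.05 Å for C4-C7 at the transition state was 0.46 Å too long. And the bond that is given up? It starts from a C7-N2 distance of 1.45 Å at the reactant end of the path, and the saddle point shows a C7-N2 distance of 1.62 Å at the transition state. On this second distance, the forecast of 1.95 Å for C7-N2 was 0.33 Å too long.

Lengths alone do not tell how far each bond has come, and that question needs a definition: by bond order is meant the Wiberg bond order in the IAO basis, by charge the IAO charge, at B3LYP-D3(BJ)/def2-SVP. With that settled, the computed structure carries a C4-C7 bond order of 0.74 at the transition state and a C7-N2 bond order of 0.64. Converted into progress, C4-C7 stands at 73% of its change in bond order, while C7-N2 stands at 35% of its change in bond order. Where does that leave the pair as a whole? On average the two forming and breaking bonds stand at 54% of their change in bond order. As to the place of the saddle point on the path, the blind forecast that the transition state would be central holds: the transition state is central.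

How high is the climb? Before any energy can be quoted its convention must be fixed: barriers are counted from the minimum at the reactant end of the path; unless something else is named they are given in electronic energy, in the gas phase, at ωB97M-V/def2-TZVP//B3LYP-D3(BJ)/def2-SVP. The far end of the path lies at a reaction energy of -36.3 kcal/mol in electronic energy between the minima at the two ends of the path at ωB97M-V/def2-TZVP//B3LYP-D3(BJ)/def2-SVP in the gas phase. For the climb itself the calculation finds a barrier in electronic energy above the minimum at the reactant end of the path at ωB97M-V/def2-TZVP//B3LYP-D3(BJ)/def2-SVP in the gas phase that comes to 38.2 kcal/mol. The blind forecast of 22.0 kcal/mol for the barrier in electronic energy above the minimum at the reactant end of the path at ωB97M-V/def2-TZVP//B3LYP-D3(BJ)/def2-SVP in the gas phase was 16.2 kcal/mol too low.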